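Every bond stays in place across this step, and each molecule ends as it began. Only a ring turns. I start with case A, `Brc1ccc(-c2[n:8]c(-[c:4]3[c:3]([n:6][nH]c3)-[c:1]3[c:7](sc(Cl)[cH:5]3)Cl)[nH]c2-c2ccc(Br)cc2)cc1`. A thiophene joins a pyrazole at C3-C1, and the thiophene sulfur sits between the two carbons bearing chlorine. Then I take case B, `c1c(Cl)c[c:10](Cl)[c:15](-[c:12]2[c:16](ncc([n:13]2)NCCNc2ccc(cc2)C#N)-[c:9]2[n:17]c(c[nH]2)C)[cH:11]1`. A benzene ring joins a pyrazine at C12-C15, and a second chlorine sits further round that benzene ring.

Each shows the passage of two joined aromatic rings through one plane. I want numbers behind these drawings. Behind the structures and energies stands the neural network potential OrbMol v2. Before reading them, I compare the two axes. The same set of neighbours stands at each one, and in each the aryl ring is an imidazole. The frames differ: thiophene and pyrazole in case A, benzene and pyrazine in case B.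

I walk the first axis now. Around C3-C1 of case A, N6 is bare, C4 bears an aryl ring, C5 bears a hydrogen and C7 bears a chlorine. Going through the plane brings C4 of case A past C5 and N6 past C7. I follow the rings through that passage. The twist of one ring against the other of case A reads 1° in the transition structure, against about 60° in the first minimum and about 50° in the second minimum. At the saddle point, where C4 of case A meets C5, N8···H5 is down to 2.27 Å.

I move to the second axis and repeat the same reading. Around C12-C15 of case B, N13 is bare, C16 bears an aryl ring, C11 bears a hydrogen and C10 bears a chlorine. Going through the plane brings C16 of case B past C11 and N13 past C10. The twist about C12-C15 of case B is about 55° in the first minimum, 9° at the saddle and about 60° in the second minimum. On the edge where C16 of case B faces C11, the closest contact at the transition state is N17···H11 at 1.95 Å. I also check the bond tying the imidazole to the pyrazine. A turn about C9-C16 of case B comes with the motion.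

Which molecule crosses the plane at the lower cost? I turn to the energies. Barriers count from the first minimum, in gas-phase electronic energy. I read a climb of 2.7 kcal/mol to the saddle point for case A, and beside it I set a barrier of 14.5 kcal/mol for case B. One starting conformer of each molecule was followed. Now I read the end points. End minus start of case A is 0.4 kcal/mol, too little to call one the lower. The second minimum of case B sits 2.5 kcal/mol above the first. The potential was fitted to ωB97M-V in def2-TZVPD. I keep to the paths I actually have. Each molecule has a single located transition state here, and more may exist. That gives me my answer. Case A passes over a barrier 11.8 kcal/mol lower than that of case B. I look away from the axes one last time. Case A carries two bromophenyl groups on its imidazole, and case B carries a methyl group there and a diamine chain ending in a cyanophenyl group on its pyrazine. The molecules differ in more than the groups beside the axis.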